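`O=[C:3]=[CH:2][OH:9].C=[C:5]=[O:8]`

Notes to self, starting with the ring. At the saddle point the reacting atoms form a ring of six: H9, O9, C2, C3, C5, O8. Going round it covers every bond that changes in this step.

The two molecules are `O=[C:3]=[CH:2][OH:9]` and `C=[C:5]=[O:8]`. In the hydroxy compound, H9 sits on O9, O9 on C2, and C2 is double-bonded to C3, the central carbon that also carries its own oxygen. In the other molecule, C5 is the central carbon, with a methylene end on one side and O8 on the other. The product is `C=[C:5]([OH:8])[C:3](=O)[CH:2]=[O:9]`.

Bookkeeping from the drawings: C3-C5 forms and joins the two molecules. O8-H9 forms, O9-H9 breaks, so the hydrogen moves from one oxygen to the other across the ring. C3-C2 drops to a single bond. C2-O9 rises to a double bond, which leaves an aldehyde end at C2. C5-O8 drops to a single bond, and O8 ends up as a hydroxyl oxygen. The methylene double bond at C5 and the carbonyl oxygen on C3 are drawn the same on both sides.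

Convention for everything below: what follows is electronic energy at B3LYP-D3(BJ)/def2-SVP in the gas phase wherever nothing else is named, with each barrier counted from the separated molecules. The other three levels are single points on the geometries from that optimisation.

Questions I want answered. How high is the barrier at the geometry's own level? Which way does the number go, and by how much, at each of the other three levels?

Shifts, keeping the order of the level names. To start, set against B3LYP-D3(BJ)/def2-SVP, B3LYP/def2-SVP//B3LYP-D3(BJ)/def2-SVP raises the barrier, counted from the separated molecules, by 4.5 kcal/mol, both in electronic energy in the gas phase. Next, set against B3LYP-D3(BJ)/def2-SVP, M06-2X/def2-TZVP//B3LYP-D3(BJ)/def2-SVP raises the barrier, counted from the separated molecules, by 8.6 kcal/mol, both in electronic energy in the gas phase. Then, set against B3LYP-D3(BJ)/def2-SVP, ωB97M-V/def2-TZVP//B3LYP-D3(BJ)/def2-SVP raises the barrier, counted from the separated molecules, by 9.4 kcal/mol, both in electronic energy in the gas phase.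

Now the barriers themselves, same order, for quoting with the level attached: the calculation gives that the barrier in electronic energy above the separated molecules in the gas phase, always with the saddle point and the minima on both sides as optimised at B3LYP-D3(BJ)/def2-SVP, comes to 12.5 kcal/mol at B3LYP-D3(BJ)/def2-SVP, 17.0 kcal/mol at B3LYP/def2-SVP, 21.1 kcal/mol at M06-2X/def2-TZVP and 21.9 kcal/mol at ωB97M-V/def2-TZVP.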